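The question is how far the barrier and the reaction energy of the step drawn below differ from one level of theory to another.

In `C[N+:8](=[CH2:1])[N-:6]C(=O)C(F)(F)F` the methylene end C1 is double-bonded to N8, which carries a methyl group and the formal positive charge. N8 is bonded to N6, which carries the formal negative charge and the trifluoroacetyl group. In `CNC(=O)[CH:4]=[CH2:7]` C4 carries the methylcarbamoyl group and C7 is the unsubstituted methylene end. Drawn as a whole, the step is `C[N+:8](=[CH2:1])[N-:6]C(=O)C(F)(F)F.CNC(=O)[CH:4]=[CH2:7]>>CNC(=O)[C@H:4]1[CH2:1][N:8](C)[N:6](C(=O)C(F)(F)F)[CH2:7]1`. As drawn, from left to right, this step is a 1,3-dipolar cycloaddition of an azomethine imine to an alkene. C1-C4 forms and N6-C7 forms, and the five-membered ring of the product closes. C1-N8 drops to a single bond, and C4-C7 drops to a single bond.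

The saddle point of this step, exo and with the methylcarbamoyl carbonyl group s-trans to the C4-C7 double bond, and the minima on both sides were optimised at B3LYP-D3(BJ)/def2-SVP. Every other level is a single point on those geometries. What does going to each other level do to the barrier, and how high is the barrier at each?

Energies are given in electronic energy at B3LYP-D3(BJ)/def2-SVP in the gas phase and a barrier is counted from the separated molecules, unless something else is named. The first change is of basis set alone: set against B3LYP-D3(BJ)/def2-SVP, B3LYP-D3(BJ)/6-31G(d)//B3LYP-D3(BJ)/def2-SVP moves the barrier, counted from the separated molecules, by 0.3 kcal/mol: the two values count as about the same; both barriers are in electronic energy in the gas phase. Next, a second functional on that same basis set: set against B3LYP-D3(BJ)/def2-SVP, M06-2X/6-31G(d)//B3LYP-D3(BJ)/def2-SVP raises the barrier, counted from the separated molecules, by 2.5 kcal/mol; both barriers are in electronic energy in the gas phase. A third functional comes next, on the basis set of the geometry's own level: set against B3LYP-D3(BJ)/def2-SVP, ωB97X-D/def2-SVP//B3LYP-D3(BJ)/def2-SVP raises the barrier, counted from the separated molecules, by 2.8 kcal/mol; both barriers are in electronic energy in the gas phase. That third functional also appears with the remaining basis set: set against B3LYP-D3(BJ)/def2-SVP, ωB97X-D/6-311+G(d,p)//B3LYP-D3(BJ)/def2-SVP raises the barrier, counted from the separated molecules, by 5.4 kcal/mol; both barriers are in electronic energy in the gas phase.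

Now the barriers, in the same order of levels. The geometry's own level has a 2.2 kcal/mol barrier at B3LYP-D3(BJ)/def2-SVP in the gas phase, in electronic energy, above the separated molecules. Next come a 1.9 kcal/mol barrier at B3LYP-D3(BJ)/6-31G(d)//B3LYP-D3(BJ)/def2-SVP in the gas phase, in electronic energy, above the separated molecules and a 10.9 kcal/mol barrier at B3LYP-D3(BJ)/6-31G(d)//B3LYP-D3(BJ)/def2-SVP in the gas phase, in electronic energy, above the complex of the two partners. Keep basis-set superposition in mind: with a double-zeta basis, partners that sit close use each other's basis functions, so the complex and the saddle point both come out a few kcal/mol too low relative to the separated molecules. What barriers do the two remaining functionals give? For the second functional the calculation has a 4.7 kcal/mol barrier at M06-2X/6-31G(d)//B3LYP-D3(BJ)/def2-SVP in the gas phase, in electronic energy, above the separated molecules. The third functional brings a 5.0 kcal/mol barrier at ωB97X-D/def2-SVP//B3LYP-D3(BJ)/def2-SVP in the gas phase, in electronic energy, above the separated molecules and then a 7.6 kcal/mol barrier at ωB97X-D/6-311+G(d,p)//B3LYP-D3(BJ)/def2-SVP in the gas phase, in electronic energy, above the separated molecules.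

And the reaction energies, taken in the same order? The geometry's own level has a -46.0 kcal/mol reaction energy at B3LYP-D3(BJ)/def2-SVP in the gas phase, in electronic energy, between the separate, relaxed molecules of the two sides. Next comes a -45.8 kcal/mol reaction energy at B3LYP-D3(BJ)/6-31G(d)//B3LYP-D3(BJ)/def2-SVP in the gas phase, in electronic energy, between the separate, relaxed molecules of the two sides. For the second functional the step has a -52.0 kcal/mol reaction energy at M06-2X/6-31G(d)//B3LYP-D3(BJ)/def2-SVP in the gas phase, in electronic energy, between the separate, relaxed molecules of the two sides. The third functional brings a -54.2 kcal/mol reaction energy at ωB97X-D/def2-SVP//B3LYP-D3(BJ)/def2-SVP in the gas phase, in electronic energy, between the separate, relaxed molecules of the two sides and then a -47.4 kcal/mol reaction energy at ωB97X-D/6-311+G(d,p)//B3LYP-D3(BJ)/def2-SVP in the gas phase, in electronic energy, between the separate, relaxed molecules of the two sides.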